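Let us start, as you always do, with the drawing. The reactant is `C=[C:5](C(=O)O)/[C:8](=[CH:9]/N)[NH2:3]`. Look at C8: it bears the amino group N3, it is joined to C5, and it is double-bonded to C9. What sits on C5? A terminal methylene group and the carboxylic acid group. And on C9? One hydrogen and a second amino group.

Now look at the product, `C=[C:5](C(=O)O)[CH:9](N)[C-:8]=[NH2+:3]`. Which bonds have changed? C8-C5 breaks and C5-C9 forms. The carbon that carries the methylene and acid groups has moved from one end of the old double bond to the other. In the drawing, C8-C9 drops to a single bond and C8-N3 rises to a double bond. C8 is left with a formal negative charge and N3 with a formal positive one, and C8 now has only two neighbours.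

What does the saddle point look like? The atoms C5, C8 and C9 form a three-membered ring there, while the changing bond C8-N3 lies outside that ring.

Two questions are open. How high is the barrier for such a shift? And how does the number differ from one level of theory to the next, when the structures themselves stay as they were optimised? You need a convention for that: barriers are counted from the minimum at the reactant end of the path; unless something else is named they are given in electronic energy, in the gas phase, at B3LYP-D3(BJ)/def2-SVP.

Take the barrier across all four levels: the barrier in electronic energy above the minimum at the reactant end of the path in the gas phase, always with the saddle point and the minima on both sides as optimised at B3LYP-D3(BJ)/def2-SVP, comes to 61.7 kcal/mol at B3LYP-D3(BJ)/def2-SVP, 61.6 kcal/mol at B3LYP/def2-SVP, 60.7 kcal/mol at M06-2X/def2-TZVP and 60.3 kcal/mol at ωB97M-V/def2-TZVP.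

Now go through the shifts one by one, beginning with the level that keeps the basis set of the optimisation: set against B3LYP-D3(BJ)/def2-SVP, B3LYP/def2-SVP//B3LYP-D3(BJ)/def2-SVP moves the barrier, counted from the minimum at the reactant end of the path, by 0.1 kcal/mol, which counts as about the same, both in electronic energy in the gas phase.

Next comes a level with another name in both of its parts: set against B3LYP-D3(BJ)/def2-SVP, M06-2X/def2-TZVP//B3LYP-D3(BJ)/def2-SVP moves the barrier, counted from the minimum at the reactant end of the path, by 1.0 kcal/mol, which counts as about the same, both in electronic energy in the gas phase.

And the remaining one? There, set against B3LYP-D3(BJ)/def2-SVP, ωB97M-V/def2-TZVP//B3LYP-D3(BJ)/def2-SVP lowers the barrier, counted from the minimum at the reactant end of the path, by 1.4 kcal/mol, both in electronic energy in the gas phase.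

What about the energy of the product side? At the level of the optimisation the calculation finds a reaction energy in electronic energy between the minima at the two ends of the path at B3LYP-D3(BJ)/def2-SVP in the gas phase that comes to 39.5 kcal/mol.

With the dispersion term left off, you get a reaction energy in electronic energy between the minima at the two ends of the path at B3LYP/def2-SVP//B3LYP-D3(BJ)/def2-SVP in the gas phase that comes to 39.7 kcal/mol.

The third level yields a reaction energy in electronic energy between the minima at the two ends of the path at M06-2X/def2-TZVP//B3LYP-D3(BJ)/def2-SVP in the gas phase that comes to 37.1 kcal/mol.

The fourth level returns a reaction energy in electronic energy between the minima at the two ends of the path at ωB97M-V/def2-TZVP//B3LYP-D3(BJ)/def2-SVP in the gas phase that comes to 33.9 kcal/mol.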